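The phenyl member: `FC(F)(F)[C:7]#[N+:8][O-:2].CN(c1ccccc1)[C:9]#[N:6]>>CN(c1ccccc1)[c:9]1[o:2][n:8][c:7](C(F)(F)F)[n:6]1`. The ethyl member: `FC(F)(F)[C:7]#[N+:8][O-:2].CCN(C)[C:9]#[N:6]>>CCN(C)[c:9]1[o:2][n:8][c:7](C(F)(F)F)[n:6]1`. The two reactions shown share their class: either one, taken from left to right as drawn, is a 1,3-dipolar cycloaddition of a nitrile oxide to a cyano group.

Both members have the same nitrile oxide on the left-hand side, `FC(F)(F)[C:7]#[N+:8][O-:2]`, with a trifluoromethyl group on C7, a formal positive charge on N8 and a formal negative charge on O2. Its partner on that side holds a cyano group, C9 and N6, bonded through C9 to an amino nitrogen that also bears a methyl group: `CN(c1ccccc1)[C:9]#[N:6]` in the phenyl member and `CCN(C)[C:9]#[N:6]` in the ethyl member. The right-hand side of each reaction is one molecule, `CN(c1ccccc1)[c:9]1[o:2][n:8][c:7](C(F)(F)F)[n:6]1` in the phenyl member and `CCN(C)[c:9]1[o:2][n:8][c:7](C(F)(F)F)[n:6]1` in the ethyl member, and it contains a ring of five atoms: O2, N8, C7, N6 and C9. Two new bonds close this ring: C7-N6 joins the carbon of the nitrile oxide to the nitrogen of the cyano group, and O2-C9 joins the oxygen of the nitrile oxide to the carbon of the cyano group. No pair of atoms bonded on the left-hand side is separated on the right-hand side. C7-N8 and N6-C9 are triple bonds on the left-hand side and double bonds in the ring as drawn, and the formal charges on N8 and O2 are gone. The one changed group is the phenyl group of the phenyl member, which is an ethyl group in the ethyl member. On both sides of each reaction it sits on the amino nitrogen, next to C9. One atom, that nitrogen, lies between the group and C9, and no atom of the group has a bond that changes.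

The four reaction energies are electronic energies, computed at B3LYP-D3(BJ)/def2-SVP; two reaction energies within 1.0 kcal/mol of each other are too close to call; otherwise the more negative one is named as the lower; in the solvent model no structure is relaxed again: reactants and products stand as optimised in the gas phase; both reaction energies are defined alike: the difference between the separate, relaxed molecules of the two sides, with the left-hand side subtracted. The phenyl member's reaction energy in the gas phase amounts to -64.6 kcal/mol, the ethyl member's to -69.2 kcal/mol; the ethyl member's reaction energy is the lower of the two, by 4.6 kcal/mol. In a conductor-like polarizable continuum model of acetonitrile the reaction energy of the phenyl member is -61.8 kcal/mol and that of the ethyl member -66.0 kcal/mol: a difference of 4.2 kcal/mol, and the ethyl member lies lower. The ethyl member's reaction energy less the phenyl member's equals the energy of an exchange on paper, in which the ethyl member's reaction runs forwards and the phenyl member's backwards. Between the gas phase and the conductor-like model of acetonitrile the shifts in reaction energy are +2.8 kcal/mol for the phenyl member, +3.2 kcal/mol for the ethyl member; the difference between the two changes by 0.4 kcal/mol, from -4.6 kcal/mol to -4.2 kcal/mol. In this class, where 60 pairs of 45 reactions are counted, a pair's difference changes by a median of 0.8 kcal/mol, against 3.8 kcal/mol for a reaction energy alone, both as sizes; in eight pairs out of ten the change is 1.1 kcal/mol or less; for the 39 pairs that can be ranked in the gas phase, the ranking in the conductor-like model of acetonitrile is the same in 35, reversed in none and too close to call in 4; this pair was itself counted. For a pair of the class that was not counted, estimate the difference in the conductor-like model of acetonitrile by the one in the gas phase; eight times out of ten the two lie within 1.1 kcal/mol; the lower member stays the lower in 35 of 39 pairs that can be ranked; one reaction energy alone shifts by 3.8 kcal/mol in the median, at least double the 0.8 kcal/mol of a difference; agreement between the two settings is counted; the accuracy of the continuum model is a separate matter. This pair's own difference changes by 0.4 kcal/mol between the two settings, within the rule's 1.1 kcal/mol; the ranking is the same both times: the ethyl member lies lower in the gas phase and in the conductor-like model of acetonitrile.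

How often such an estimate holds was counted on some computed cases of the class; for further cases it may hold less often.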